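Start with what sits on the reacting atoms in `N#CC[C:4]#[N+:8][S-:5].COC[C:9](c1ncco1)=[O:7]>>COC[C@:9]1(c2ncco2)[S:5][N:8]=[C:4](CC#N)[O:7]1`. On the left stands `N#CC[C:4]#[N+:8][S-:5]`, a short chain with a sulfur at one end. Its carbon C4 carries a cyanomethyl group: one methylene, with a cyano group on the end of it. C4 has no hydrogen of its own, and it is joined by a triple bond to N8, which has S5 on its other side. As drawn, N8 bears the formal positive charge and S5 the formal negative charge. The other partner, `COC[C:9](=[O:7])c1ncco1`, is a ketone. Its carbonyl carbon C9, double-bonded to O7, carries two groups. One is a methoxymethyl group, whose methylene stands directly on C9 and holds the ether oxygen. The other is an oxazole ring, joined to C9 through the ring carbon that lies between the ring nitrogen and the ring oxygen.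

As drawn, from left to right, this step is a 1,3-dipolar cycloaddition of a nitrile sulfide to a carbonyl group.

Now follow the atoms. The three-atom unit is C4, N8 and S5; the two-atom unit is C9 and O7. Two bonds form. C4-O7 joins the chain carbon to the carbonyl oxygen, and S5-C9 joins the sulfur to the carbonyl carbon. So, as drawn, the sulfur ends up on the ketone's carbon and the ketone's oxygen on the carbon that carries the cyanomethyl group. No bond breaks outright. O7-C9 drops to a single bond, and C4-N8 is drawn triple on the left and double on the right.

The product is `COC[C@:9]1(c2ncco2)[S:5][N:8]=[C:4](CC#N)[O:7]1`. It holds a new five-membered ring. Going round from C9, the ring runs through S5, N8, C4 and O7 and back to C9. The formal charges of the left-hand side are gone from this drawing. C4 keeps its cyanomethyl group and now also bears O7, with its double bond to N8. C9 keeps the methoxymethyl group and the oxazole ring and now bears both S5 and O7, four different groups in all, and the product is drawn as one configuration at that carbon. The cyano group, the ether oxygen and the oxazole ring keep their bonds as drawn.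

A bond's progress is the share made of its change in Wiberg bond order from end to end of the path; the energies, electronic, in the gas phase, at B3LYP-D3(BJ)/def2-SVP, count from the complex of the two partners.

9.1 kcal/mol is the barrier, -23.0 kcal/mol the reaction energy.

The saddle point has C4-O7 at 1.98 Å (bond order 0.29) and S5-C9 at 2.56 Å (bond order 0.32).

On the mean the two forming bonds have come 31% of their way at the saddle point; the 56 steps of its class computed alike show a median of 32%, eight of ten between 29% and 34%: this step lies inside that span.

Up to a reaction energy of -23.5 kcal/mol, their median, these steps make up the more downhill half, with saddle points at a median of 31%; the other half at 32%: within a point of each other: in this class the two halves do not part; this step is of the less downhill half.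

Its class beside two others computed alike, in the order of their median reaction energies; each gives that median and the median of how far the bonds have come at the saddle points: a diimide reduction of an alkyne, 70 steps: -89.3 kcal/mol, 15%; this step's class, 56 steps: -23.5 kcal/mol, 32%; a 1,3-dipolar cycloaddition of nitrous oxide to an alkene, 76 steps: +0.9 kcal/mol, 42%.

A next step of this step's class has 3 points to allow for around the class's median: eight of ten or more of its steps keep within that. For steps of this kind the more reliable ωB97M-V/def2-TZVP puts the reaction energy about 13 kcal/mol lower than B3LYP-D3(BJ)/def2-SVP does, which would make it about -36 kcal/mol for this step. At ωB97M-V/def2-TZVP the median reaction energy for this step's class would be about -36 kcal/mol in place of -23.5 kcal/mol. At ωB97M-V/def2-TZVP the median reaction energy for the 1,3-dipolar cycloaddition of nitrous oxide to an alkene would be about -5 kcal/mol in place of +0.9 kcal/mol, so over half of the steps counted for it are downhill, not uphill.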